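`[CH3:1][OH:5].Fc1ccc([C:4](C2CC2)=[O:2])cc1`

Question: what does exchanging the 4-fluorophenyl group on C4 for an acetoxymethyl group do to the transfer of two hydrogens from methanol to a cyclopropyl ketone?

As drawn, C4 carries O2, a cyclopropyl ring of three carbons and the varied group: `[CH3:1][OH:5].Fc1ccc([C:4](C2CC2)=[O:2])cc1>>[CH2:1]=[O:5].Fc1ccc([C@H:4](C2CC2)[OH:2])cc1` for the 4-fluorophenyl member and `[CH3:1][OH:5].CC(=O)OC[C:4](C1CC1)=[O:2]>>[CH2:1]=[O:5].CC(=O)OC[C@@H:4](C1CC1)[OH:2]` for the acetoxymethyl member. In the first, a benzene ring is bonded directly to C4, with the fluorine across the ring from that point of attachment. In the second, a methylene carbon joins C4 to the ester oxygen. The methanol partner, with O5 on C1, is the same in both.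

H1 passes from C1 to C4 and H5 passes from O5 to O2. H1-C4 and H5-O2 form, while H1-C1 and O5-H5 break. C4-O2 drops to a single bond and C1-O5 rises to a double bond, giving formaldehyde and a secondary alcohol. The varied group therefore stands on C4, an atom that gains a bond.

Three questions are open. What does the exchange do to the barrier? How far has each bond come at the transition state? Where does the step end?

Energies come in here: unless something else is named, an energy here is an electronic energy at ωB97M-V/def2-TZVP on geometries from B3LYP-D3(BJ)/def2-SVP in the gas phase and a barrier is counted from the separated molecules. For the barrier, going from the 4-fluorophenyl member to the acetoxymethyl member lowers the barrier in electronic energy above the separated molecules at ωB97M-V/def2-TZVP//B3LYP-D3(BJ)/def2-SVP in the gas phase by 1.8 kcal/mol, from 34.5 kcal/mol to 32.7 kcal/mol.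

Now the transition states. For the bonds, by bond order is meant the Wiberg bond order in the IAO basis, at B3LYP-D3(BJ)/def2-SVP. The group stands on C4. The bonds to ask about are H1-C4 and its partner H1-C1. At the transition state of the 4-fluorophenyl member, H1-C1 and H1-C4 are about equally far along, and at the transition state of the acetoxymethyl member, H1-C1 and H1-C4 are about equally far along. Set side by side, the two members are about the same in the mean share of their change in bond order that the four forming and breaking bonds have made, the share of its change in bond order that H1-C4 has made, the share of its change in bond order that H1-C1 has made and the synchronicity, all at the transition state.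

What of H5, on its way from O5 to O2? H5-O2 and O5-H5 are about equally far along at the transition state of the 4-fluorophenyl member, and H5-O2 and O5-H5 are about equally far along at the transition state of the acetoxymethyl member. For the bond that forms at O2, the share of its change in bond order that H5-O2 has made at the transition state of the 4-fluorophenyl member, 63%, is larger than that at the transition state of the acetoxymethyl member, 55%. For the bond that breaks at O5, the share of its change in bond order that O5-H5 has made at the transition state of the acetoxymethyl member, 54%, is smaller than that at the transition state of the 4-fluorophenyl member, 62%.

Where does the saddle point stand on the path? In the calculation, the transition state is central in both members.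

Where does the step end? For the two sides of the reaction, the reaction energy in electronic energy between the separate, relaxed molecules of the two sides at ωB97M-V/def2-TZVP//B3LYP-D3(BJ)/def2-SVP in the gas phase for the 4-fluorophenyl member, 12.5 kcal/mol, is higher than that for the acetoxymethyl member, 8.6 kcal/mol.

One further view of the barriers remains: the barrier in electronic energy above the separated molecules at B3LYP-D3(BJ)/def2-SVP in the gas phase for the 4-fluorophenyl member, 25.7 kcal/mol, is higher than that for the acetoxymethyl member, 22.6 kcal/mol.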